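This case opens with a forecaster who had the drawn structures and the changing bonds in view, and no number of the calculation. The reaction as drawn is `CC[C:7]([CH:6]=[CH2:2])=[CH2:9].N#C[C:8]#[C:3]C#N>>CC[C:7]1=[CH:6][CH2:2][C:8](C#N)=[C:3](C#N)[CH2:9]1`. As drawn, from left to right, this step is a Diels-Alder reaction with an alkyne as the dienophile. Partner A is `[CH2:2]=[CH:6][C:7](=[CH2:9])CC`, which bears C2, C6, C7 and C9, and partner B is `N#C[C:8]#[C:3]C#N`, which bears C3 and C8.

Two bonds form, C2-C8 and C9-C3. The product carries a six-membered ring. In partner A, C2-C6 and C7-C9 drop to single bonds and C6-C7 rises to a double bond. In partner B, C8-C3 drops from a triple to a double bond. C7 carries the ethyl group, and C3 and C8 each carry a cyano group.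

The forecaster reasoned that the ethyl group should raise the occupied frontier orbital of partner A. The forecaster also reasoned that the cyano groups should lower the empty frontier orbital of partner B. The forecaster argued that bending the alkyne at C8 and C3 would cost something but that the polarisation would more than compensate. The forecaster expected the loss of translational and rotational freedom to add to the enthalpic barrier when counted as free energy. The forecaster reasoned that any asymmetry in the forming bonds would come from partner A alone. The forecaster reasoned that the ethyl group should enlarge the orbital coefficient at C9 and leave C9-C3 slightly shorter than C2-C8. The forecaster concluded that so well matched and exothermic a step should have an early transition state with long forming bonds.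

Turning to the calculation, unless the sentence names something else, read every energy as free energy (harmonic, 1 atm) at M06-2X/def2-TZVP on geometries from B3LYP-D3(BJ)/def2-SVP in the gas phase and every barrier as measured from the separated molecules. The drawn step carries a reaction energy of -53.4 kcal/mol at M06-2X/def2-TZVP//B3LYP-D3(BJ)/def2-SVP in the gas phase, in free energy (harmonic, 1 atm), between the separate, relaxed molecules of the two sides. The climb to the saddle point comes next. Keeping the structures of the saddle point and of the minima on both sides as B3LYP-D3(BJ)/def2-SVP gave them, the barrier in free energy (harmonic, 1 atm) above the separated molecules in the gas phase is 20.8 kcal/mol at B3LYP-D3(BJ)/def2-SVP, 22.3 kcal/mol at B3LYP-D3(BJ)/def2-TZVP, 19.2 kcal/mol at PBE0-D3(BJ)/def2-SVP, 20.2 kcal/mol at PBE0-D3(BJ)/def2-TZVP and 25.8 kcal/mol at M06-2X/def2-TZVP. The blind forecast of 23.0 kcal/mol for the barrier in free energy (harmonic, 1 atm) above the separated molecules at M06-2X/def2-TZVP//B3LYP-D3(BJ)/def2-SVP in the gas phase was 2.8 kcal/mol too low.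

The frontier orbitals of the two partners are the next matter. Here the gap from the HOMO of partner A to the LUMO of partner B at B3LYP-D3(BJ)/def2-SVP, 3.1 eV, is smaller than the gap from the HOMO of partner B to the LUMO of partner A at B3LYP-D3(BJ)/def2-SVP, 8.3 eV. Each partner also pays for its new shape, and the electronic distortion energy of partner A at B3LYP-D3(BJ)/def2-SVP in the gas phase, 14.1 kcal/mol, and that of partner B, 14.2 kcal/mol, are about the same. Set against that cost stands an electronic interaction energy of -18.9 kcal/mol between the two distorted partners at the transition state at B3LYP-D3(BJ)/def2-SVP in the gas phase.

Now the geometry. The path has a single stage, and the saddle point has a single imaginary frequency of 376i cm-1. Its optimised structure has C2-C8 at 2.38 Å at the transition state. The forecast of 2.28 Å for C2-C8 was 0.10 Å too short, which counts as a hit. For the other forming bond, the same structure has C9-C3 at 2.27 Å. The forecast of 2.23 Å for C9-C3 was 0.04 Å too short, which counts as a hit.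

For the bonding at the saddle point, the bond orders are of Wiberg's kind, in the IAO basis and the charges are IAO charges, at B3LYP-D3(BJ)/def2-SVP. The structure carries a C2-C8 bond order of 0.24 at the transition state and a C9-C3 bond order of 0.28. In terms of progress, the two forming bonds have made 25% of their change in bond order on average. The same structure has a synchronicity of 0.91 at the transition state. The blind forecast that the transition state would be early holds: the saddle point is early.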